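`C=C/[CH:5]=[C:4](Oc1ccccc1)\[CH:8]=[CH:9]/[CH3:7]>>C=C[CH2:5]/[C:4](Oc1ccccc1)=[CH:8]\[CH:9]=[CH2:7]`

`C=C/[CH:5]=[C:4](CC)\[CH:8]=[CH:9]/[CH3:7]>>C=C[CH2:5]/[C:4](CC)=[CH:8]\[CH:9]=[CH2:7]`

Taken from left to right as drawn, the one reaction is a [1,5]-sigmatropic hydrogen shift and so is the other.

The single change between the two structures is the group on C4: the phenoxy member carries a phenoxy group there, bound through its oxygen, and the ethyl member carries an ethyl group, bound through its methylene carbon. On the left-hand side of each reaction stands an open-chain triene. In it, C7 is a methyl carbon that holds H7 and is attached to C9, C9 is doubly bonded to C8, C8 is singly bonded to C4, and C4 is doubly bonded to C5, which carries a vinyl group. On the right-hand side stands an isomer of that triene, in which C7 is a terminal methylene carbon and C5 is a methylene carbon between C4 and the vinyl group. In the phenoxy member and the ethyl member alike, the H7-C5 bond forms and the H7-C7 bond breaks. C7-C9 rises to a double bond, C8-C4 rises to a double bond, C9-C8 drops to a single bond and C4-C5 drops to a single bond. The varied group sits on C4 on each side, directly on an atom whose bonds change, next to C5 and three bonds from C7.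

What is compared throughout is the reaction energy at B3LYP-D3(BJ)/def2-SVP in the gas phase; lower means further towards the negative; at 1.0 kcal/mol or less apart, two reaction energies are too close to call; the four numbers rest on the structures optimised at B3LYP-D3(BJ)/def2-SVP, on which the harmonic frequencies are computed at the same level; both reaction energies are defined alike: the difference between the reactant and the product, each at its lowest located minimum, with the left-hand side subtracted; the conditions behind a free energy are an ideal gas at 1 atm for each molecule, and 298.15 K.

For the reaction energy in electronic energy the calculation returns 4.9 kcal/mol for the phenoxy member and 4.3 kcal/mol for the ethyl member, 0.6 kcal/mol from each other: no lower member is named.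

In free energy the phenoxy member shows a reaction energy of 5.2 kcal/mol, the ethyl member one of 3.7 kcal/mol: a difference of 1.5 kcal/mol, and the ethyl member lies lower.

Run the ethyl member's reaction forwards and the phenoxy member's backwards, on paper: the energy of that exchange is the ethyl member's reaction energy less the phenoxy member's.

On going from electronic energy to free energy the reaction energy of the phenoxy member shifts by +0.3 kcal/mol, the one of the ethyl member by -0.6 kcal/mol: the difference goes from -0.6 kcal/mol to -1.5 kcal/mol, a change of 0.9 kcal/mol.

For 146 pairs from 105 reactions of the class, by size, reaction energies shift by 0.4 kcal/mol in the median and differences change by 0.4 kcal/mol; eight in ten differences change by no more than 0.8 kcal/mol; ranking is possible in electronic energy for 81 pairs: in free energy the ranking comes out the same in 66, opposite in none, too close to call in 15; this pair was itself counted.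

For a pair of the class that was not counted, the difference in free energy can be put equal to the one in electronic energy, a rule that is off by 0.8 kcal/mol or less eight times out of ten; in 66 of the 81 ranked pairs the lower member stays the same; single reaction energies are shifted no more than differences in this class: 0.4 kcal/mol against 0.4 kcal/mol in the median; the accuracy of the harmonic treatment is not what these counts test.

For this pair the rule is off by 0.9 kcal/mol, a miss outside the 0.8 kcal/mol that covers eight pairs in ten; the call is too close in electronic energy; in free energy the lower reaction energy belongs to the ethyl member.

How often such an estimate holds was counted on some computed cases of the class; for further cases it may hold less often.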